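Methyl member: `CC[C:4](C(=O)OC)=[N+:7]=[N-:6].C[C:1]#[CH:5]>>CC[C@:4]1(C(=O)OC)[N:7]=[N:6][C:1](C)=[CH:5]1`. Bromo member: `CC[C:4](C(=O)OC)=[N+:7]=[N-:6].Br[C:1]#[CH:5]>>CC[C@:4]1(C(=O)OC)[N:7]=[N:6][C:1](Br)=[CH:5]1`. As drawn, from left to right, either reaction is a 1,3-dipolar cycloaddition of a diazo compound to an alkyne.

Same in both: the diazo compound. Its carbon C4 carries an ethyl group and a methyl ester group, N7 is bonded to C4 with a formal positive charge, and N6 sits at the end with a formal negative charge. Also the same: the partner is a terminal alkyne, with hydrogen on C5 and the varied group on C1. Two bonds form in each reaction: C4-C5 and N6-C1. No bond is drawn as breaking outright. C4-N7, a double bond in the diazo compound, drops to a single bond. C5-C1 is a triple bond in the alkyne and a double bond in the product. Now the one change. In the methyl member C1 carries a methyl group, which makes the alkyne propyne; in the bromo member C1 carries a bromine atom, which makes it bromoethyne. Either way the group stands directly on C1, an atom that gains a bond. Each product is a five-membered ring of C4, N7, N6, C1 and C5. C4 ends up with four different substituents: the ethyl group, the ester group, N7 and C5. C5 keeps its hydrogen, and C1 keeps the methyl group or the bromine atom.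

No structure is optimised anew for either level: the geometries are those of B3LYP-D3(BJ)/def2-SVP; a barrier means, for both members, the height above the separated molecules; which barrier is the lower is said only for gaps over 1.0 kcal/mol; the barriers are given in electronic energy, in the gas phase. At B3LYP/def2-SVP the barrier is 21.3 kcal/mol for the methyl member and 20.0 kcal/mol for the bromo member, a gap of 1.3 kcal/mol with the bromo member as the lower. For the methyl member the barrier at B3LYP-D3(BJ)/def2-SVP is 14.5 kcal/mol, for the bromo member it is 13.0 kcal/mol; the gap is 1.5 kcal/mol, and the lower barrier is the bromo member's. Between B3LYP/def2-SVP and B3LYP-D3(BJ)/def2-SVP the two barriers move by -6.8 kcal/mol (the methyl member) and -7.0 kcal/mol (the bromo member): the gap (the bromo member's barrier less the methyl member's) goes from -1.3 kcal/mol to -1.5 kcal/mol and so moves by 0.2 kcal/mol. Over 407 counted pairs, made of 380 reactions of this class, the same change of level moves a barrier by 7.0 kcal/mol in the median and a pair's gap by 0.7 kcal/mol, sizes without sign; eight of ten gaps move by 1.7 kcal/mol or less; of the 283 pairs whose gap is called at B3LYP/def2-SVP, the order at B3LYP-D3(BJ)/def2-SVP is the same in 221, the reverse in 13 and too close to call in 49; this pair is one of those counted. With a further pair of the class in view, what the gap is at B3LYP/def2-SVP serves as the estimate at B3LYP-D3(BJ)/def2-SVP, and eight of ten stay within 1.7 kcal/mol of that; against a gap's 0.7 kcal/mol, a barrier's own median move is 7.0 kcal/mol: twice as much or more; what is counted is what the change of level does to a pair's gap, not the error of either level. The gap of this pair moves by 0.2 kcal/mol, which lies within the 1.7 kcal/mol that covers eight cases of ten; the order of the two holds, with the bromo member the lower at B3LYP/def2-SVP as at B3LYP-D3(BJ)/def2-SVP.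

How often such an estimate holds was counted on some computed cases of the class; for further cases it may hold less often.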